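Start with the two molecules as drawn. The nitrile oxide `[CH:8]#[N+:3][O-:4]` is a chain of three heavy atoms: C8 carries one hydrogen and is bound to N3, and N3 is bound to O4. Its formal charges sit on N3, positive, and on O4, negative. The alkene `[CH2:5]=[C:2](F)C(=O)OC` has its double bond between C2 and C5. C2 carries a fluorine and a methyl ester group, and C5 is a bare methylene end.

Which end meets which? Each pairing gives a ring of five atoms and makes two new bonds. On the substituted carbon at oxygen path, C8-C5 forms and O4-C2 forms, and the product is `COC(=O)[C@@:2]1(F)[CH2:5][CH:8]=[N:3][O:4]1`. On the substituted carbon at carbon path, C8-C2 forms and O4-C5 forms, and the product is `COC(=O)[C@:2]1(F)[CH:8]=[N:3][O:4][CH2:5]1`. In both, C2-C5 drops to a single bond and C8-N3 drops from a triple to a double bond.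

What should decide between the two pairings? The forecaster reasoned that the ester would put the larger empty-orbital lobe on C5. It thought that O4 would be the most nucleophilic end of the dipole. That electronic pull would send O4 to C5 and C8 to C2. The forecaster argued that the groups on C2 would pull the other way. A new carbon-carbon bond at C2 should be demanding, and O4 should tolerate that site far better. The forecaster thought that fluorine would blunt the electronic preference for C8 at C2. The forecaster judged that the groups on C2 would outweigh the electronic term. The forecaster expected that the substituted carbon at oxygen path would have the lower barrier. It expected a gap between the two barriers, with the relief at C2 partly offset by the electronic preference for the other orientation.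

Energies are given in electronic energy at ωB97M-V/def2-TZVP//B3LYP-D3(BJ)/def2-SVP in the gas phase, unless something else is named, and a barrier is counted from the separated molecules. The blind forecast that the substituted carbon at oxygen path would have the lower barrier holds: the barrier in electronic energy above the separated molecules at ωB97M-V/def2-TZVP//B3LYP-D3(BJ)/def2-SVP in the gas phase on the substituted carbon at oxygen path, 12.9 kcal/mol, is lower than that on the substituted carbon at carbon path, 16.5 kcal/mol. As for the size of the gap, the blind forecast of 2.0 kcal/mol for the gap by which the substituted carbon at oxygen path would lie below the other, both barriers taken in electronic energy above the separated molecules at ωB97M-V/def2-TZVP//B3LYP-D3(BJ)/def2-SVP in the gas phase, came out 1.6 kcal/mol too small, which counts as a hit.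

What separates the two paths from their common zero? The barrier in electronic energy above the separated molecules at ωB97M-V/def2-TZVP//B3LYP-D3(BJ)/def2-SVP in the gas phase of the substituted carbon at oxygen path lies 3.6 kcal/mol below that of the substituted carbon at carbon path. The substituted carbon at oxygen path is favoured over the substituted carbon at carbon path, of the paths computed.

Now the transition states themselves, each with the five reacting atoms in a ring. Charges are IAO charges and bond orders are Wiberg bond orders in the IAO basis, at B3LYP-D3(BJ)/def2-SVP. The transition state is early in both paths. How far have the new bonds come on each path? C8-C5 has covered 32% of the way to its product bond order at the transition state of the substituted carbon at oxygen path, and O4-C2 has covered 16% of the way to its product bond order. C8-C5 is further along than O4-C2 at the transition state of the substituted carbon at oxygen path. On the other path, C8-C2 has covered 31% of the way to its product bond order at the transition state of the substituted carbon at carbon path, and O4-C5 has covered 30% of the way to its product bond order. Put in one clause, at the transition state of the substituted carbon at carbon path, C8-C2 and O4-C5 are about equally far along.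

Where do the charges sit? At the carbon end of the dipole, the charge on C8 at the transition state of the substituted carbon at carbon path, -0.13 e, and that at the transition state of the substituted carbon at oxygen path, -0.13 e, are about the same. The oxygen end shows a charge of -0.30 e on O4 at the transition state of the substituted carbon at oxygen path, beside a charge of -0.28 e on O4 at the transition state of the substituted carbon at carbon path. The alkene atoms of the first of these structures carry a charge of 0.26 e on C2 at the transition state of the substituted carbon at oxygen path and a charge of -0.32 e on C5. Those of the second carry a charge of 0.21 e on C2 at the transition state of the substituted carbon at carbon path and a charge of -0.26 e on C5.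

What of the two rings at the end of the paths? For these products, the reaction energy in electronic energy between the separate, relaxed molecules of the two sides at ωB97M-V/def2-TZVP//B3LYP-D3(BJ)/def2-SVP in the gas phase on the substituted carbon at oxygen path, -54.1 kcal/mol, is lower than that on the substituted carbon at carbon path, -44.9 kcal/mol.

One more look at the barriers, with the energies of the geometry calculation: the barrier in electronic energy above the separated molecules at B3LYP-D3(BJ)/def2-SVP in the gas phase on the substituted carbon at oxygen path, 7.7 kcal/mol, is lower than that on the substituted carbon at carbon path, 12.6 kcal/mol.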